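`C[C:7]#[C:9]C.CCO[BH:8]OCC`

The bonds to make are C7-B8 and C9-H8, the bond to break is B8-H8, and all three belong to this drawing: `C[C:7]#[C:9]C.CCO[BH:8]OCC>>CCO[B:8](OCC)/[C:7](C)=[CH:9]/C`. The step drawn here, read from left to right, is a hydroboration of an alkyne by a free monomeric borane, boron and hydrogen adding to one side over four centres. The alkyne is `C[C:7]#[C:9]C`, a four-carbon chain with the triple bond in the middle, between C7 and C9. Each of these two carbons carries one methyl group, and the two ends of the triple bond are alike as drawn, apart from their labels. The borane is `CCO[BH:8]OCC`. Its boron, B8, has three neighbours: H8 and two ethoxy groups, each bound through its oxygen. Every species in the drawing is neutral. In the product, `CCO[B:8](OCC)/[C:7](C)=[CH:9]/C`, the link C7-C9 is a double bond, where the alkyne had a triple bond. C7 now bears B8 and its methyl group, and C9 bears the former H8 and its methyl group. B8 and H8 stand on one side of that double bond, and the two methyl groups stand on the other. Geometries from B3LYP-D3(BJ)/def2-SVP; on them electronic energies in the gas phase, barriers from the separated molecules. Between M06-2X/def2-TZVP and ωB97M-V/def2-TZVP this step's barrier moves by -1.3 kcal/mol: from 34.6 kcal/mol to 33.3 kcal/mol. That move has a median of -0.5 kcal/mol in its class (67 steps computed alike) and runs from -1.3 kcal/mol to -0.2 kcal/mol in eight of ten: this step lies at the lower edge of that span. The class's median move is small, -0.5 kcal/mol, so it is the allowance that counts; the barrier at ωB97M-V/def2-TZVP of a next step computed alike is estimated by its barrier at M06-2X/def2-TZVP with the class's median added, give or take 0.8 kcal/mol: in the class itself that held for eight of ten or more of the steps. Taken as it is, this step's barrier at M06-2X/def2-TZVP misses the one at ωB97M-V/def2-TZVP by 1.3 kcal/mol; the sum with the median, 34.1 kcal/mol, is 0.8 kcal/mol off, within the allowance. This step belongs to the 67 steps counted.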